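`CN(C)[C:7]([O:2][CH2:3][C:5](OC(F)(F)F)=[CH2:1])=[S:6]`

S6-C1 to make and O2-C3 to break, in this reaction: `CN(C)[C:7]([O:2][CH2:3][C:5](OC(F)(F)F)=[CH2:1])=[S:6]>>CN(C)[C:7](=[O:2])[S:6][CH2:1][C:5](OC(F)(F)F)=[CH2:3]`. The step drawn here, read from left to right, is a concerted [3,3] rearrangement of an O-allylic thiono compound to the S-allylic thiolo compound. The reactant is built around C7, which carries a dimethylamino group, a double bond to S6 and a single bond to O2. From O2 the chain runs on through the methylene C3 to C5, and from C5 to the terminal methylene C1, with a double bond between C5 and C1. C5 also bears a trifluoromethoxy group. On the side of C7, C7-O2 rises to a double bond and S6-C7 drops to a single bond. On the chain, C3-C5 rises to a double bond and C5-C1 drops to a single bond. The product, `[CH2:3]=[C:5]([CH2:1][S:6][C:7](=[O:2])N(C)C)OC(F)(F)F`, has a carbonyl at C7, a sulfur atom on the methylene C1, and a new terminal methylene at C3. At the saddle point the reacting atoms form a ring of six atoms, a chair. Geometries from B3LYP-D3(BJ)/def2-SVP; on them electronic energies in the gas phase, barriers from the reactant at its lowest located minimum. At M06-2X/def2-TZVP this step's barrier is 37.5 kcal/mol, at ωB97M-V/def2-TZVP 36.7 kcal/mol: a move by -0.8 kcal/mol. In its class, 201 steps computed alike, the same change comes to -1.1 kcal/mol in the median and to between -1.5 kcal/mol and -0.6 kcal/mol in eight of ten: this step lies inside that span. Take the barrier at M06-2X/def2-TZVP of a next step computed alike and add the median of its class; the barrier at ωB97M-V/def2-TZVP should lie within 0.5 kcal/mol of that: in the class itself that held for eight of ten or more of the steps. This step's own barriers, 37.5 kcal/mol at M06-2X/def2-TZVP and 36.7 kcal/mol at ωB97M-V/def2-TZVP, differ by 0.8 kcal/mol; with the median added the sum reads 36.4 kcal/mol and misses by 0.3 kcal/mol: within the allowance. The 201 steps counted include this step.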